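I start with the drawing, and I read it atom by atom. The step as drawn is `C[Si](C)(C)O/[CH:7]=[CH:5]/[CH2:8][O:6][C:1](C(F)(F)F)=[NH:2]>>C[Si](C)(C)O[C@H:7]([CH:5]=[CH2:8])[NH:2][C:1](C(F)(F)F)=[O:6]`. On the left, C7 carries the trimethylsilyloxy group and one hydrogen. C7 is double-bonded to C5. C5 is bonded to C8, a methylene carbon. C8 carries O6, and O6 is bonded to C1. C1 carries the trifluoromethyl group and is double-bonded to N2, and N2 bears one hydrogen. That gives me a chain: C7, C5, C8, O6, C1, N2. Its two ends are C7 and N2.

Now the right side. N2 is bonded to C7, so C7 holds the silyloxy oxygen, the nitrogen and one hydrogen. C8 has become a methylene end on a vinyl group. C1 carries O6 as a carbonyl oxygen. I commit to that reading and write down the changes. N2-C7 forms. O6-C8 breaks. C1-O6 rises to a double bond. C8-C5 rises to a double bond. N2-C1 drops to a single bond. C5-C7 drops to a single bond.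

As drawn, from left to right, this step is a [3,3]-sigmatropic rearrangement of an allylic imidate to an amide (the Overman type).

At the transition state the reacting atoms form a ring of six, a chair: N2, C1, O6, C8, C5 and C7.

The placing of that transition state and the timing of the bonds are still open for me. I take them along the path. I need heights and bond orders from here on. Unless something else is named, barriers are counted from the minimum at the reactant end of the path and given in electronic energy, in the gas phase, at B3LYP-D3(BJ)/def2-SVP. And the bond orders are of Wiberg's kind, in the IAO basis.

I go along the path and watch O6-C8 and N2-C7. At 23% of the stretch of the path in which the bonds change, the electronic energy at B3LYP-D3(BJ)/def2-SVP in the gas phase is 21.3 kcal/mol above the minimum at the reactant end of the path, with N2-C7 at 2.52 Å (bond order 0.09), O6-C8 at 1.86 Å (0.50).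

Where does the transition state lie? The transition state is reached at 42% of the stretch of the path in which the bonds change.

How high is it? The calculation has a 23.4 kcal/mol barrier above the minimum at the reactant end of the path, in electronic energy at B3LYP-D3(BJ)/def2-SVP in the gas phase. Beside it stands a 28.8 kcal/mol barrier above the minimum at the reactant end of the path, in electronic energy at ωB97M-V/def2-TZVP//B3LYP-D3(BJ)/def2-SVP in the gas phase.

Which of the two bonds has come further at the transition state? At the transition state, O6-C8 is further along than N2-C7.

And how far have the bond changes come there? Judged by how far the bond changes have come at the transition state, 45% on average (under 40% early, over 60% late), the transition state is central; the per cent of the stretch says where it lies on the way, which is another measure.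

Do O6-C8 and N2-C7 change together, or one after the other? Along the path N2-C7 lags behind O6-C8. O6-C8 reaches half of its change at 28% of the stretch of the path in which the bonds change, and N2-C7 reaches half of its change at 67% of that stretch. The path has a single stage.

I turn to N2-C7 again, with O6-C8 beside it. At 96% of the stretch of the path in which the bonds change, the electronic energy at B3LYP-D3(BJ)/def2-SVP in the gas phase is 4.8 kcal/mol above the minimum at the reactant end of the path, with N2-C7 at 1.60 Å (bond order 0.83), O6-C8 at 2.61 Å (0.02). From the point at 96% of that stretch the energy has 20.3 kcal/mol yet to fall to the minimum at the product end of the path. Next comes a reaction energy that comes to -15.5 kcal/mol between the minima at the two ends of the path, in electronic energy at B3LYP-D3(BJ)/def2-SVP in the gas phase.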